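How much does the barrier for opening this small ring depend on the kind of calculation, and what do I allow for on a next step of its kind?

Start with the groups on the reacting atoms in `C[C-:7]1[C:8](=[CH2:3])[N@@H+:6]1C>>C[C:7](=[C:8]=[CH2:3])[NH:6]C`: C7 carries a methyl group, C8 carries a methylene end, and N6 carries a methyl group and a hydrogen. The class of this step gathers steps that start from one molecule, drawn from a public data set and recomputed alike, in each of which, as here, a carbon-nitrogen bond breaks and a carbon-carbon single bond becomes a double bond. Of a structure only the changing bonds, and which of them have an atom in common, decide on membership; 10 non-hydrogen atoms is the largest member's size.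

The reactant is a three-membered ring of N6, C7 and C8, drawn with a formal plus charge on N6 and a formal minus charge on C7. These two charged atoms are neighbours in the ring, and C7 carries no hydrogen. C3 lies outside the ring, double-bonded to C8. N6-C8 breaks, and the ring opens. C7-C8 rises to a double bond. What is new is an open-chain allene with no formal charges: C8 now has only two neighbours, C7 and C3, with a double bond to each, and C7 bears the methyl group and N6, a neutral nitrogen.

Both barriers are electronic energies in the gas phase, counted from the minimum at the reactant end of the path, on geometries from B3LYP-D3(BJ)/def2-SVP. 6.2 kcal/mol at M06-2X/def2-TZVP, 6.0 kcal/mol at ωB97M-V/def2-TZVP: this step's barrier moves by -0.2 kcal/mol between the two. The class's own record, 87 steps computed alike: a median move of -0.9 kcal/mol, eight of ten from -1.5 kcal/mol to -0.3 kcal/mol: this step lies over the upper end of that span. Take the barrier at M06-2X/def2-TZVP of a next step computed alike and add the median of its class; the barrier at ωB97M-V/def2-TZVP should lie within 0.6 kcal/mol of that: the sum lay that near in eight of ten or more of the steps counted. If nothing is added, this step's barrier at M06-2X/def2-TZVP is 0.2 kcal/mol off the one at ωB97M-V/def2-TZVP; the sum with the median, 5.3 kcal/mol, is 0.7 kcal/mol off, outside the allowance; here the barrier at M06-2X/def2-TZVP taken as it is lies nearer than the sum. This step is one of the 87 steps counted.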